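`N#C[C@H:1]1[C:5](=O)[CH:8]=[C:3]1OC(F)(F)F`

Take the reaction as drawn and ask which bonds between C1, C3, C5 and C8 have to be made and broken: `N#C[C@H:1]1[C:5](=O)[CH:8]=[C:3]1OC(F)(F)F>>N#C/[CH:1]=[C:3](\OC(F)(F)F)[CH:8]=[C:5]=O`. As drawn, from left to right, this step is an electrocyclic ring opening of a cyclobutenone to a vinylketene. What do you have on the left? A cyclobutenone, a ring of four carbons. Within it, C1 carries a hydrogen and the cyano group and is drawn as a stereocentre, C3 carries the trifluoromethoxy group through its oxygen, C8 carries a hydrogen, and C5 is the carbonyl carbon. What is on the right? An open-chain vinylketene, with the cyano group on C1 at one end and the ketene oxygen on C5 at the other. Which bond is gone? C1-C5 breaks, and the ring opens. Which bond is new? You find no pair of atoms bonded on the right that was apart on the left. The other changes are changes of order: C3-C1 rises to a double bond, C8-C3 drops to a single bond, and C5-C8 rises to a double bond. C5 now has double bonds to C8 and to its oxygen. The C1-C3 double bond is drawn with the cyano group on the same side as the trifluoromethoxy group.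

The geometries come from B3LYP-D3(BJ)/def2-SVP and stay the same at both levels; all energies are electronic energies in the gas phase; by reaction energy is meant the difference between the reactant and the product, each at its lowest located minimum. This step's reaction energy reads -6.2 kcal/mol at M06-2X/def2-TZVP and -3.8 kcal/mol at ωB97M-V/def2-TZVP, a shift of +2.4 kcal/mol. For this class (919 counted steps), the shift has a median of +2.5 kcal/mol, eight of ten from +2.0 kcal/mol to +3.1 kcal/mol; among those counted, this step lies inside that span. On a further step of the class, add 2.5 kcal/mol to the value at M06-2X/def2-TZVP, and the result estimates its reaction energy at ωB97M-V/def2-TZVP, usually to within 0.6 kcal/mol, that span's farthest reach from its median; that margin is on the change of level alone. Applied to this step, the rule turns -6.2 kcal/mol into -3.7 kcal/mol (plus 2.5 kcal/mol); the value computed at ωB97M-V/def2-TZVP is -3.8 kcal/mol, a gap of 0.1 kcal/mol, inside the margin.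

How often such an estimate holds was counted on some computed cases of the class; for further cases it may hold less often.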